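The forecaster saw only the drawn structures, the list of bonds that change, and the method to be applied; it saw no number from the calculation. The reactants are `[H]/[N:1]=[CH:3]\N` and `C=C(C)[CH2:6][NH2:4]`, and the products are `[H]/[N:4]=[CH:6]/C(=C)C` and `N[CH2:3][NH2:1]`. In the amine reactant, C6 carries H6 and N4 carries H4. In the products both hydrogens sit on the other partner. C3-H6 forms and N1-H4 forms, while H6-C6 breaks and H4-N4 breaks. C6-N4 rises to a double bond, and C3-N1 drops to a single bond. At the transition state the reacting atoms form a ring of six atoms.

For the barrier, the forecaster reasoned from the usual range of double hydrogen transfers between nitrogen-containing partners. It reasoned that the amino group on C3 should make that carbon a poor acceptor of H6, and that an energy cost of the step should add to the barrier. The forecaster argued that the allylic position should weaken the bond of C6 to H6, and that attraction between the partners should stabilise the transition state. Weighing these, the forecaster expected a barrier inside that usual range.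

For the geometry, the forecaster judged the transfer of H6 between the two carbons to be the hard part of the step. It reasoned that an energetically balanced transfer would place H6 at equal distances from C3 and C6. The forecaster thought that the acceptor should pay for the loss of its amidine delocalisation, and that the conjugated imine would give back only part of that cost. The forecaster concluded that the transition state should be shifted toward the products, so that H6 should stand closer to C3 than to C6. It expected a late transition state.

The energies are electronic energies at B3LYP-D3/TZVP in the gas phase, each side as the set optimised it, each molecule on its own: the energies and the saddle point come from the RGD1 data set, which assigned the saddle point to this reaction with a trained classifier and reports no path followed from it at a DFT level. Ours are the bond orders (Wiberg, IAO basis) and the IAO charges, at B3LYP-D3(BJ)/def2-SVP on the set's geometries.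

The geometry of the six-atom ring comes next, beginning with the hydrogen between the carbons. The optimised saddle point has C3-H6 measuring 1.30 Å at the transition state. On this forming bond: the forecast of 1.28 Å for C3-H6 came out 0.02 Å too short, which counts as a hit. On the other side of H6, the same structure has H6-C6 measuring 1.47 Å. The forecast of 1.44 Å for H6-C6 came out 0.03 Å too short, which counts as a hit. The second hydrogen stands between the two nitrogens, with N1-H4 measuring 1.40 Å and H4-N4 measuring 1.19 Å.

The bond orders say how far each bond has come at this one picture. For the carbon pair, C3-H6 has made 58% of its change in bond order, and H6-C6 has made 60% of its change in bond order. For the nitrogen pair, N1-H4 has made 38% of its change in bond order, and H4-N4 has made 40% of its change in bond order. The two skeletal bonds show a C6-N4 bond order of 1.34 and a C3-N1 bond order of 1.33. Over the whole ring, the four forming and breaking bonds have made 49% of their change in bond order on average, with a synchronicity of 0.87 at the transition state. As to where the saddle point lies between the two sides, the blind forecast that the transition state would be late does not hold: this is a central transition state.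

The energies remain. Between the two sides the calculation finds a reaction energy of 6.5 kcal/mol. The back reaction has a reverse barrier of 35.9 kcal/mol above the separate products. In the forward direction the saddle point gives a barrier above the separate reactants that comes to 42.4 kcal/mol. For this height, the blind forecast of 36.0 kcal/mol for the barrier came out 6.4 kcal/mol too low.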